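Note to self, start with what sits on the reacting atoms as drawn: `Fc1ccc([C:5]#[N+:9][O-:4])cc1.C[C:7]#[C:1]C=O>>C[c:7]1[c:5](-c2ccc(F)cc2)[n:9][o:4][c:1]1C=O`. As drawn, from left to right, this step is a 1,3-dipolar cycloaddition of a nitrile oxide to an alkyne.

The nitrile oxide `[O-:4][N+:9]#[C:5]c1ccc(F)cc1` has a chain of three reacting atoms. C5 is triple-bonded to N9, and N9 is single-bonded to O4. N9 carries the formal plus charge and O4 the formal minus charge. C5 is the chain's only carbon, and it bears a phenyl ring with a fluorine para to the point of attachment. O4 is the other end of the chain and bears nothing further.

The alkyne `C[C:7]#[C:1]C=O` offers the triple bond C7-C1. C7 bears a methyl group, and C1 bears an aldehyde group, whose carbonyl carbon is bonded directly to C1. The two alkyne carbons therefore carry different groups, and the drawing pairs each with a definite end of the chain.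

Two bonds form: C5-C7 joins the aryl-bearing carbon to the methyl-bearing carbon, and O4-C1 joins the oxygen to the aldehyde-bearing carbon. In a Kekulé drawing of the product, C5-N9 drops to a double bond and C7-C1 drops to a double bond.

The product `C[c:7]1[c:5](-c2ccc(F)cc2)[n:9][o:4][c:1]1C=O` has one new ring of five atoms, with the aryl group on C5, the methyl group on C7 and the aldehyde group on C1, and it carries no formal charges.

Geometries from B3LYP-D3(BJ)/def2-SVP; on them electronic energies in the gas phase, barriers from the separated molecules. At B3LYP/def2-SVP this step's barrier is 18.4 kcal/mol, at B3LYP-D3(BJ)/def2-SVP 10.8 kcal/mol: a move by -7.6 kcal/mol. The 138 steps of its class computed alike show -6.9 kcal/mol in the median for that change, eight of ten between -8.5 kcal/mol and -5.2 kcal/mol: this step lies inside that span. For a next step of this class computed alike: add the class's median to the barrier at B3LYP/def2-SVP and allow for 1.7 kcal/mol: in eight of ten or more of these steps the sum lay that near the barrier at B3LYP-D3(BJ)/def2-SVP. Two distances for this step: 7.6 kcal/mol between its barriers at B3LYP/def2-SVP and at B3LYP-D3(BJ)/def2-SVP as they stand, 0.7 kcal/mol once the median is added (11.5 kcal/mol): the latter is within the allowance. This step is itself among the 138 steps counted.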